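Start with what the drawing itself allows: `[H]/[N:1]=[CH:9]\N=C.C[C:7](C)([NH2:6])[CH3:4]>>C[C:7](C)=[CH2:4].C=N[CH:9]([NH2:1])[NH2:6]`. In the first molecule, N1 carries one hydrogen and is doubly bonded to C9. C9 carries one hydrogen of its own and, next to it, a second nitrogen that is doubly bonded to a methylene end. In the second molecule, C7 carries the amino nitrogen N6 and three methyl groups. C4 is the carbon of one of those methyl groups, and H4 is one of its hydrogens.

What has to change to get from the left side to the right? Two bonds form, N6-C9 and H4-N1. Two bonds break, C4-H4 and C7-N6. C9-N1 drops to a single bond and C7-C4 rises to a double bond. The amino group thus ends up on C9, H4 ends up on N1, and the carbon skeleton around C7 leaves as an alkene with a methylene end at C4. At the transition state the reacting atoms N1, C9, N6, C7, C4 and H4 make up a ring of six atoms.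

Can the structures say anything about how this runs? Only as an expectation, and here is what a forecaster who had seen nothing else expected. The forecaster reasoned that attack of N6 at C9 should be comparatively easy because the nitrogen next to C9 would stabilize positive charge. The forecaster expected N6-C9 to form earlier than H4-N1. The forecaster reasoned that the new bond would build negative charge on N1, which would then pull H4 off C4. The forecaster pictured the hydrogen transfer and the cleavage of C7-N6 as a second stage of the same path. The costly bond breakings should come only after N6-C9 had advanced, so the transition state should lie late and resemble the products. The forecaster argued that the barrier would come from breaking C4-H4 and C7-N6 in one event, and it thought the first molecule would offer only modest relief.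

That leaves four things to check: where the transition state lies, how the bonds stand there, how high the barrier is, and in what sequence the bonds move. Two conventions come ahead of any number. Energies are given in electronic energy at B3LYP-D3(BJ)/def2-SVP in the gas phase, unless something else is named, and a barrier is counted from the complex of the two partners. The bond orders are of Wiberg's kind, in the IAO basis.

So, where on the path does the transition state lie? The transition state lies at 59% of the stretch of the path in which the bonds change. The thing to look at there is the ring of six atoms: how long is each of the four bonds that form or break, and what bond order does each carry? In the calculation, 59% into the stretch of the path in which the bonds change, the electronic energy at B3LYP-D3(BJ)/def2-SVP in the gas phase stands at 61.3 kcal/mol above the complex of the two partners; N6-C9 is 1.63 Å long (bond order 0.73), H4-N1 is 1.21 Å long (0.55), C4-H4 is 1.55 Å long (0.37), C7-N6 is 1.66 Å long (0.74). How do these bonds compare with one another at this point? At the transition state, C4-H4 and H4-N1 are about equally far along, and at the transition state, C7-N6 is less advanced than N6-C9. What does that say of the place of this structure between the two ends? The blind forecast that the transition state would be late does not hold: judged by how far the bond changes have come, the transition state is central.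

How high is the barrier, and what does a second level give? The climb comes out as a 61.3 kcal/mol barrier in electronic energy above the complex of the two partners at B3LYP-D3(BJ)/def2-SVP in the gas phase. Right beside it stands a 64.0 kcal/mol barrier in electronic energy above the complex of the two partners at ωB97M-V/def2-TZVP//B3LYP-D3(BJ)/def2-SVP in the gas phase. The blind forecast of 44.0 kcal/mol for the barrier in electronic energy above the complex of the two partners at B3LYP-D3(BJ)/def2-SVP in the gas phase came out 17.3 kcal/mol too low.

Do the bonds change together or one after the other? That has to be asked pair by pair. Along the path C4-H4 and H4-N1 change together, and along the path C7-N6 lags behind N6-C9. Where on the path do N6-C9 and C7-N6 stand at the middle of their change? N6-C9 reaches half of its change at 43% of the stretch of the path in which the bonds change, and C7-N6 reaches half of its change at 70% of that stretch. On the sequence of the two new bonds, the blind forecast that N6-C9 would change before H4-N1 along the path has the numbers leaning its way: the bond orders at the transition state put N6-C9 ahead, though it does not lead by enough on every measure for a firm call. The forecast that the path would run in two stages does not hold: the path runs in one stage.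

What is left to see is how the bonds in the ring stand beyond the transition state. Along the computed path, 98% into the stretch of the path in which the bonds change, the electronic energy at B3LYP-D3(BJ)/def2-SVP in the gas phase stands at 34.0 kcal/mol above the complex of the two partners; N6-C9 is 1.45 Å long (bond order 0.98), H4-N1 is 1.03 Å long (0.87), C4-H4 is 2.03 Å long (0.04), C7-N6 is 2.19 Å long (0.13). At 98% of that stretch the path is not yet at its end: the energy there lies 26.1 kcal/mol above the minimum at the product end of the path. The whole step carries a reaction energy of 7.9 kcal/mol in electronic energy between the minima at the two ends of the path at B3LYP-D3(BJ)/def2-SVP in the gas phase.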